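`Clc1ccc(-c2ccccc2[C:8]2=[CH:4][C:5](=[O:1])[C:9](=[O:7])[O:10]2)cc1`

On the five-membered ring of the reactant, C8 bears an aryl group, a benzene ring that carries a para-chlorophenyl group ortho to C8, and its ring neighbour C4 bears one hydrogen. C5 and C9 are adjacent carbonyl carbons, C5 bearing O1 and C9 bearing O7, and the ring oxygen O10 links C9 to C8. The step as drawn is `Clc1ccc(-c2ccccc2[C:8]2=[CH:4][C:5](=[O:1])[C:9](=[O:7])[O:10]2)cc1>>Clc1ccc(-c2ccccc2[C:8]([CH:4]=[C:5]=[O:1])=[O:10])cc1.[C-:9]#[O+:7]`. As drawn, from left to right, this step is a loss of carbon monoxide from a furan-2,3-dione to an alpha-oxoketene.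

Read around the ring, the atoms run C8, C4, C5, C9, O10, with a double bond between C8 and C4 and a single bond between C4 and C5. C9 is the atom that leaves the ring, and it takes O7 with it. Two bonds break, O10-C9 and C9-C5, and both of them end at C9. As drawn, no bond forms between atoms that were unbonded in the reactant; every other change is one of bond order. With O7 as its only remaining partner, C9 ends as the carbon of carbon monoxide: C9-O7 rises to a triple bond. O10-C8 rises to a double bond, which makes O10 a ketone oxygen on C8. C4-C8 drops to a single bond, and C5-C4 rises to a double bond. C8 now bears the aryl group, O10 and C4, while C4 still bears its hydrogen and C5 bears only C4 and O1, the central carbon of a ketene. The biaryl unit with its chlorine is drawn alike on both sides.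

On geometries from B3LYP-D3(BJ)/def2-SVP throughout: electronic energies in the gas phase, with barriers from the reactant at its lowest located minimum. From B3LYP-D3(BJ)/def2-SVP to B3LYP-D3(BJ)/def2-TZVP this step's barrier goes from 28.3 kcal/mol to 24.8 kcal/mol: by -3.5 kcal/mol. Of its class 219 steps are computed alike: for them that move has a median of -3.4 kcal/mol, and eight of ten lie between -4.3 kcal/mol and -2.9 kcal/mol: this step lies inside that span. Add the class's median to a barrier at B3LYP-D3(BJ)/def2-SVP: in eight of ten or more of these steps the sum lay within 0.9 kcal/mol of the barrier at B3LYP-D3(BJ)/def2-TZVP; on a next step of the class allow for as much. Held against this step: the sum, 24.9 kcal/mol, lies 0.1 kcal/mol from the barrier at B3LYP-D3(BJ)/def2-TZVP, 24.8 kcal/mol: inside the allowance.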